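The reaction as drawn is `Cl[C:6]1=[CH:7]C[CH:2]=[CH:4]1.CCC[CH:5]=[O:3]>>CCC[C@@H:5]1[C@H:7]2C[C@H:2]([CH:4]=[C:6]2Cl)[O:3]1`, and its diene, `Cl[C:6]1=[CH:7]C[CH:2]=[CH:4]1`, is the same in both members. In this five-membered ring, C7 and C2 are the two ends of the diene, bridged by the ring's methylene carbon, while the chlorine stands on C6, next to C7. The second partner is an aldehyde, and the one change lies here: the group on C5 is propyl in `CCC[CH:5]=[O:3]` and difluoromethyl in `[O:3]=[CH:5]C(F)F`. Two bonds form, C7-C5 and C2-O3. The changed group therefore stands directly on a reacting atom, the carbonyl carbon that is joined to C7. Along the path, C5-O3 drops to a single bond, C7-C6 and C4-C2 drop to single bonds, and C6-C4 rises to a double bond. Both members are taken on the endo path.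

From the structures, the forecaster reasoned that the diene would give electron density to the empty orbital of the carbon-oxygen double bond. The two fluorines would drain the carbonyl and lower that orbital, which should narrow its gap to the diene. A propyl group should feed density towards the carbonyl and raise that orbital. The forecaster expected the difluoromethyl member to have the lower barrier, and it guessed a definite gap between the two.

Unless something else is named, barriers are counted from the separated molecules and given in electronic energy, in the gas phase, at ωB97M-V/def2-TZVP//B3LYP-D3(BJ)/def2-SVP. The blind forecast that the difluoromethyl member would have the lower barrier holds: the barrier in electronic energy above the separated molecules at ωB97M-V/def2-TZVP//B3LYP-D3(BJ)/def2-SVP in the gas phase for the propyl member, 20.2 kcal/mol, is higher than that for the difluoromethyl member, 12.6 kcal/mol. On the size of the gap, the blind forecast of 5.0 kcal/mol for the gap by which the difluoromethyl member would lie below the other, both barriers taken in electronic energy above the separated molecules at ωB97M-V/def2-TZVP//B3LYP-D3(BJ)/def2-SVP in the gas phase, came out 2.6 kcal/mol too small. In the calculation, the barrier in electronic energy above the separated molecules at ωB97M-V/def2-TZVP//B3LYP-D3(BJ)/def2-SVP in the gas phase of the propyl member lies 7.6 kcal/mol above that of the difluoromethyl member.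

For the two transition states, charges are IAO charges and bond orders are Wiberg bond orders in the IAO basis, at B3LYP-D3(BJ)/def2-SVP. The changed group stands on C5. The question therefore opens at C7-C5, the bond that this carbon forms. The optimised structures have 1.97 Å for C7-C5 and 2.07 Å for C2-O3 at the transition state of the propyl member, and 1.95 Å for C7-C5 and 2.15 Å for C2-O3 at the transition state of the difluoromethyl member. The two members are about the same in the C7-C5 distance, the charge on C7, the charge on C2 and the charge on O3, all at the transition state. At the oxygen end of the new ring, C2-O3 at the transition state of the propyl member, 2.07 Å, is shorter than that bond at the transition state of the difluoromethyl member, 2.15 Å. Within each member the two forming bonds differ in progress: at the transition state of the propyl member, C2-O3 is less advanced than C7-C5, and at the transition state of the difluoromethyl member, C7-C5 is further along than C2-O3. The transition state is central in both members. On the carbon that carries the changed group, the charge on C5 at the transition state of the propyl member, 0.16 e, is more positive than that at the transition state of the difluoromethyl member, 0.13 e. As for where the step ends, the reaction energy in electronic energy between the separate, relaxed molecules of the two sides at ωB97M-V/def2-TZVP//B3LYP-D3(BJ)/def2-SVP in the gas phase for the difluoromethyl member, -19.1 kcal/mol, is lower than that for the propyl member, -12.3 kcal/mol.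

Does the barrier go along with a bond length at the transition state?

In this pair the lower barrier in electronic energy above the separated molecules at ωB97M-V/def2-TZVP//B3LYP-D3(BJ)/def2-SVP in the gas phase goes with the longer C2-O3 distance at the transition state.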